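I start with what is drawn. The reactant is `C/[C:9](N)=[N:5]\O[CH:1]=[CH2:4]`. C9 carries a methyl group and an amino group and is double-bonded to N5. N5 is bonded to an oxygen, and that oxygen sits on C1. C1 is one end of a vinyl group; C4 is its terminal methylene end. So two double bonds hang on the same nitrogen-oxygen link.

Now the product, `C[C:9]1(N)[N:5]2O[CH:1]2[CH2:4]1`. C9 is bonded to C4. C1 is bonded to N5. I write the changes down one by one. C9-C4 forms. C1-N5 forms. C1-C4 drops to a single bond. C9-N5 drops to a single bond. The oxygen keeps both of its neighbours. In the product I read a small ring of C1, N5 and the oxygen, joined along the bond between C1 and N5 to a second ring made of C9, N5, C1 and C4. The methyl and amino groups stay on C9.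

At the saddle point the reacting atoms form a ring of four atoms. I commit to that and move on.

The saddle point and both minima were optimised at B3LYP-D3(BJ)/def2-SVP. Every other level is a single point on those geometries. That leaves me with questions. How high is the barrier at the geometry's own level? What does each other level give for it? What is the reaction energy at each level? By how much, and in which direction, does each level differ from the geometry's own?

I need a convention: what follows is electronic energy at B3LYP-D3(BJ)/def2-SVP in the gas phase wherever nothing else is named, with each barrier counted from the minimum at the reactant end of the path.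

Barriers now. For the climb from `C=CO/N=C(\C)N`, with the saddle point and the minima on both sides kept as optimised at B3LYP-D3(BJ)/def2-SVP, the barrier in electronic energy above the minimum at the reactant end of the path in the gas phase comes to 78.8 kcal/mol at B3LYP-D3(BJ)/def2-SVP, 81.1 kcal/mol at B3LYP/def2-SVP, 76.5 kcal/mol at M06-2X/def2-TZVP and 75.7 kcal/mol at ωB97M-V/def2-TZVP.

Next the reaction energies, in the same order of levels. The geometry's own level yields a 29.2 kcal/mol reaction energy in electronic energy between the minima at the two ends of the path at B3LYP-D3(BJ)/def2-SVP in the gas phase. The next single point has a 31.2 kcal/mol reaction energy in electronic energy between the minima at the two ends of the path at B3LYP/def2-SVP//B3LYP-D3(BJ)/def2-SVP in the gas phase. Then comes a 22.5 kcal/mol reaction energy in electronic energy between the minima at the two ends of the path at M06-2X/def2-TZVP//B3LYP-D3(BJ)/def2-SVP in the gas phase. The remaining level has a 21.8 kcal/mol reaction energy in electronic energy between the minima at the two ends of the path at ωB97M-V/def2-TZVP//B3LYP-D3(BJ)/def2-SVP in the gas phase.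

Now the shifts in the barrier, level by level. Set against B3LYP-D3(BJ)/def2-SVP, B3LYP/def2-SVP//B3LYP-D3(BJ)/def2-SVP raises the barrier, counted from the minimum at the reactant end of the path, by 2.3 kcal/mol, both in electronic energy in the gas phase. Set against B3LYP-D3(BJ)/def2-SVP, M06-2X/def2-TZVP//B3LYP-D3(BJ)/def2-SVP lowers the barrier, counted from the minimum at the reactant end of the path, by 2.3 kcal/mol, both in electronic energy in the gas phase. Set against B3LYP-D3(BJ)/def2-SVP, ωB97M-V/def2-TZVP//B3LYP-D3(BJ)/def2-SVP lowers the barrier, counted from the minimum at the reactant end of the path, by 3.1 kcal/mol, both in electronic energy in the gas phase.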